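`C[C:6]#[N+:7][O-:3].C1CC[C:4](=[O:8])C1`

Five atoms, one ring: C6, N7, O3, C4 and O8 in `C[C:6]#[N+:7][O-:3].C1CC[C:4](=[O:8])C1>>C[C:6]1=[N:7][O:3][C:4]2(CCCC2)[O:8]1`. As drawn, from left to right, this step is a 1,3-dipolar cycloaddition of a nitrile oxide to a carbonyl group. Partner A is `C[C:6]#[N+:7][O-:3]`, which bears O3, C6 and N7, and partner B is `[O:8]=[C:4]1CCCC1`, which bears C4 and O8.

Now I list the changes. C6-O8 forms. O3-C4 forms. C6-N7 drops to a double bond. O8-C4 drops to a single bond. A methyl group sits on C6. The carbonyl carbon sits in a carbocycle of five atoms. In the product that carbon belongs to both rings. That settles the drawing.

Now the open questions. How far has each new bond come at the saddle point? Which partner gives electrons? What does it cost to bend each partner into shape? How high is the pass, and where does the step end?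

I take the geometry. The saddle point has a single imaginary frequency of 462i cm-1. In the calculation the optimised structure shows 1.93 Å for C6-O8 and 2.16 Å for O3-C4 at the transition state. I turn to bond orders. By bond order is meant the Wiberg bond order in the IAO basis, by charge the IAO charge, at B3LYP-D3(BJ)/def2-SVP. The new bonds stand at a bond order of 0.33 for C6-O8 at the transition state and a bond order of 0.28 for O3-C4. The two forming bonds have made 31% of their change in bond order on average. C6-O8 and O3-C4 are about equally far along at the transition state. On the path, the saddle point is early, and the path has a single stage.

Electrons next. Partner A has given up 0.04 e of charge at the transition state, and partner B has taken up 0.04 e of charge at the transition state. And the orbitals? The gap from the HOMO of partner B to the LUMO of partner A at B3LYP-D3(BJ)/def2-SVP, 7.4 eV, is larger than the gap from the HOMO of partner A to the LUMO of partner B at B3LYP-D3(BJ)/def2-SVP, 6.3 eV.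

Energies now. Unless something else is named, an energy here is an electronic energy at ωB97M-V/def2-TZVP on geometries from B3LYP-D3(BJ)/def2-SVP in the gas phase and a barrier is counted from the complex of the two partners. Bending the partners comes first. The electronic distortion energy of partner A at B3LYP-D3(BJ)/def2-SVP in the gas phase, 26.7 kcal/mol, is larger than that of partner B, 6.0 kcal/mol. Once they are bent, the partners meet with an electronic interaction energy of -22.3 kcal/mol between the two distorted partners at the transition state at B3LYP-D3(BJ)/def2-SVP in the gas phase. The pass itself comes out as a barrier of 19.7 kcal/mol at ωB97M-V/def2-TZVP//B3LYP-D3(BJ)/def2-SVP in the gas phase, in electronic energy, above the complex of the two partners. The step closes with a -31.5 kcal/mol reaction energy at ωB97M-V/def2-TZVP//B3LYP-D3(BJ)/def2-SVP in the gas phase, in electronic energy, between the minima at the two ends of the path.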